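`Clc1ccc([C:1]2=[CH:11][C@H:4]3[CH:2]=[CH:7][C@@H:10]2[CH2:6][CH2:5]3)cc1`

The bonds that have to break are C4-C5 and C10-C6, in the step drawn as `Clc1ccc([C:1]2=[CH:11][C@H:4]3[CH:2]=[CH:7][C@@H:10]2[CH2:6][CH2:5]3)cc1>>Clc1ccc(-[c:1]2[cH:11][cH:4][cH:2][cH:7][cH:10]2)cc1.[CH2:6]=[CH2:5]`. As drawn, from left to right, this step is a retro-Diels-Alder loss of an alkene from a bicyclooctadiene to an arene.

Start with the left side. C4 and C10 are the two bridgehead carbons of the bicycle, and C5 and C6 form the saturated two-carbon bridge between them. That bridge leaves as the alkene `[CH2:6]=[CH2:5]`. C6-C5 rises to a double bond. The other six ring carbons, C1, C11, C4, C2, C7 and C10, form a six-membered ring with the chlorophenyl group on C1. In the reactant this ring holds the double bonds C11-C1 and C7-C2. On the right it is the new benzene ring of `Clc1ccc(-[c:1]2[cH:11][cH:4][cH:2][cH:7][cH:10]2)cc1`, still joined to the chlorophenyl group through C1.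

A chemist planning around this step has three questions. How high is the barrier to losing the bridge? Does the step release energy or cost energy between the separate molecules? And how far do those two answers depend on the level?

The saddle point and the minima on both sides were optimised at B3LYP-D3(BJ)/def2-SVP, and the other levels here are single points on those geometries. Throughout this text, the level is B3LYP-D3(BJ)/def2-SVP in the gas phase and the energies are given in electronic energy, unless something else is named; a barrier is counted from the reactant at its lowest located minimum.

Begin with the level of the geometries, where the calculation has a barrier of 29.4 kcal/mol in electronic energy above the reactant at its lowest located minimum at B3LYP-D3(BJ)/def2-SVP in the gas phase. For the balance between the two sides, it has a reaction energy in electronic energy between the separate, relaxed molecules of the two sides at B3LYP-D3(BJ)/def2-SVP in the gas phase that comes to -1.9 kcal/mol.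

Next comes a change of basis set. The single point there brings a barrier of 29.3 kcal/mol in electronic energy above the reactant at its lowest located minimum at B3LYP-D3(BJ)/6-31G(d)//B3LYP-D3(BJ)/def2-SVP in the gas phase. The two sides stand at a reaction energy in electronic energy between the separate, relaxed molecules of the two sides at B3LYP-D3(BJ)/6-31G(d)//B3LYP-D3(BJ)/def2-SVP in the gas phase that comes to -1.7 kcal/mol. In terms of the shift, going from B3LYP-D3(BJ)/def2-SVP to B3LYP-D3(BJ)/6-31G(d)//B3LYP-D3(BJ)/def2-SVP, in electronic energy in the gas phase, moves the barrier, counted from the reactant at its lowest located minimum, by 0.2 kcal/mol, which counts as about the same.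

The remaining single point changes both functional and basis set. It brings a barrier of 35.5 kcal/mol in electronic energy above the reactant at its lowest located minimum at ωB97M-V/def2-TZVP//B3LYP-D3(BJ)/def2-SVP in the gas phase. The two sides now stand at a reaction energy in electronic energy between the separate, relaxed molecules of the two sides at ωB97M-V/def2-TZVP//B3LYP-D3(BJ)/def2-SVP in the gas phase that comes to 1.4 kcal/mol. For this pair of levels, going from B3LYP-D3(BJ)/def2-SVP to ωB97M-V/def2-TZVP//B3LYP-D3(BJ)/def2-SVP, in electronic energy in the gas phase, raises the barrier, counted from the reactant at its lowest located minimum, by 6.1 kcal/mol.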